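The azide `Fc1c(F)c(F)c([N:6]=[N+:1]=[N-:3])c(F)c1F` carries a pentafluorophenyl ring on N6, while N1 stands in the middle of the nitrogen chain and the terminal nitrogen N3 bears no substituent. The alkene `CO[C:5](C)=[CH2:8]` has two unlike ends: C5 bears a methoxy group and a methyl group, and C8 is a methylene end. Each path forms two new bonds between these ends, and the question at the fork is which carbon goes to which nitrogen. On the substituted carbon at terminal nitrogen path, drawn as `Fc1c(F)c(F)c([N:6]=[N+:1]=[N-:3])c(F)c1F.CO[C:5](C)=[CH2:8]>>CO[C@:5]1(C)[N:3]=[N:1][N:6](c2c(F)c(F)c(F)c(F)c2F)[CH2:8]1`, N6-C8 forms and N3-C5 forms, which gives `CO[C@@]1(C)CN(c2c(F)c(F)c(F)c(F)c2F)N=N1`. On the substituted carbon at substituted nitrogen path, drawn as `Fc1c(F)c(F)c([N:6]=[N+:1]=[N-:3])c(F)c1F.CO[C:5](C)=[CH2:8]>>CO[C@@:5]1(C)[N:6](c2c(F)c(F)c(F)c(F)c2F)[N:1]=[N:3][CH2:8]1`, N6-C5 forms and N3-C8 forms, which gives `CO[C@:5]1(C)[CH2:8][N:3]=[N:1][N:6]1c1c(F)c(F)c(F)c(F)c1F`. There C5, with its methoxy and methyl groups, stands on the nitrogen that holds the pentafluorophenyl ring. On both paths C5-C8 drops to a single bond, and N6-N1 drops to a single bond.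

From the structures the forecaster reasoned that the fluorine atoms would drain electron density from the azide, and that the methoxy group would push electron density onto C8. The forecaster expected that the filled alkene orbital meeting the empty azide orbital would guide the approach. C8 should act as the nucleophilic site and N3 as the electrophilic site. C8 should then bond to N3, and C5 should close the ring at N6. The forecaster thought that placing C5 beside the aryl-bearing nitrogen would count against this approach, but it judged that the electronic matching of the partners would outweigh that. The forecaster expected that the substituted carbon at substituted nitrogen path would have the lower barrier, and it guessed a definite size for the gap.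

Here the level is ωB97M-V/def2-TZVP//B3LYP-D3(BJ)/def2-SVP in the gas phase, energies are told in electronic energy and a barrier is measured from the separated molecules, save where something else is named. On the order of the two barriers, the blind forecast that the substituted carbon at substituted nitrogen path would have the lower barrier holds: the barrier in electronic energy above the separated molecules at ωB97M-V/def2-TZVP//B3LYP-D3(BJ)/def2-SVP in the gas phase on the substituted carbon at substituted nitrogen path, 16.7 kcal/mol, is lower than that on the substituted carbon at terminal nitrogen path, 23.6 kcal/mol. The blind forecast of 4.0 kcal/mol for the gap by which the substituted carbon at substituted nitrogen path would lie below the other, both barriers taken in electronic energy above the separated molecules at ωB97M-V/def2-TZVP//B3LYP-D3(BJ)/def2-SVP in the gas phase, came out 2.9 kcal/mol too small.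

In the calculation, the barrier in electronic energy above the separated molecules at ωB97M-V/def2-TZVP//B3LYP-D3(BJ)/def2-SVP in the gas phase of the substituted carbon at terminal nitrogen path lies 6.9 kcal/mol above that of the substituted carbon at substituted nitrogen path. The substituted carbon at substituted nitrogen path is favoured over the substituted carbon at terminal nitrogen path, of the paths computed. Each path ends in a ring of five atoms holding N6, N1, N3, C5 and C8, and for these two products the reaction energy in electronic energy between the separate, relaxed molecules of the two sides at ωB97M-V/def2-TZVP//B3LYP-D3(BJ)/def2-SVP in the gas phase on the substituted carbon at terminal nitrogen path, -28.3 kcal/mol, is higher than that on the substituted carbon at substituted nitrogen path, -29.8 kcal/mol. A second set of barriers comes from the method used for the geometries, where the barrier in electronic energy above the separated molecules at B3LYP-D3(BJ)/def2-SVP in the gas phase on the substituted carbon at terminal nitrogen path, 17.0 kcal/mol, is higher than that on the substituted carbon at substituted nitrogen path, 9.2 kcal/mol.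

What has happened to the bonds at these saddle points? The bond orders are of Wiberg's kind, in the IAO basis and the charges are IAO charges, at B3LYP-D3(BJ)/def2-SVP. The transition state is early in both paths. The two new bonds can be followed one path at a time. N6-C8 has covered 36% of the way to its product bond order at the transition state of the substituted carbon at terminal nitrogen path, and N3-C5 has covered 36% of the way to its product bond order. On the other path, N6-C5 has covered 21% of the way to its product bond order at the transition state of the substituted carbon at substituted nitrogen path, and N3-C8 has covered 43% of the way to its product bond order. For this pair of bonds, at the transition state of the substituted carbon at substituted nitrogen path, N6-C5 is less advanced than N3-C8.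

The charges on the reacting atoms set the two saddle points side by side. The charge on N6 at the transition state of the substituted carbon at terminal nitrogen path, -0.18 e, is more positive than that at the transition state of the substituted carbon at substituted nitrogen path, -0.26 e. At the other end of the azide, the charge on N3 at the transition state of the substituted carbon at substituted nitrogen path, -0.14 e, is more positive than that at the transition state of the substituted carbon at terminal nitrogen path, -0.17 e. On the alkene carbons the calculation has C5 with a charge of 0.28 e at the transition state of the substituted carbon at substituted nitrogen path and C8 with a charge of -0.35 e. The partner structure has C5 with a charge of 0.22 e at the transition state of the substituted carbon at terminal nitrogen path and C8 with a charge of -0.29 e. Does the charge on N6 at the transition state go along with the barrier here?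

In this pair the lower barrier in electronic energy above the separated molecules at ωB97M-V/def2-TZVP//B3LYP-D3(BJ)/def2-SVP in the gas phase goes with the more negative charge on N6 at the transition state.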